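Read from the drawn structures, the two partners of this case are quickly described. In `C[C:6]#[N+:2][O-:9]` a methyl group sits on C6, which is triply bonded to N2; N2 carries a formal positive charge and its neighbour O9 a formal negative one. In `C[C:4](C)=[CH2:3]` the double bond joins C4, which bears two methyl groups, to C3, an unsubstituted methylene end. The product `C[C:6]1=[N:2][O:9][CH2:3][C:4]1(C)C` is a ring of five atoms as drawn, in which C6 is bonded to the carbon with the two methyl groups and O9 to the methylene carbon.

Two bonds form: C6-C4 is a new bond, and O9-C3 is a new bond as well. Within the former partners, C6-N2 drops to a double bond and C4-C3 drops to a single bond. At the saddle point the reacting atoms form a ring of five atoms. The geometries of this saddle point and of the minima on both sides were optimised at B3LYP-D3(BJ)/def2-SVP in the gas phase; each of the other levels discussed below enters as a single point on those geometries.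

What remains open can be put as questions. How high is the barrier for closing this ring? How does the number differ when the same set of geometries is evaluated at the three other levels? And what does each level assign to the reaction energy?

A convention is needed before any energy is quoted: what follows is electronic energy at B3LYP-D3(BJ)/def2-SVP in the gas phase wherever nothing else is named, with each barrier counted from the separated molecules. For the barrier, on the geometries optimised at B3LYP-D3(BJ)/def2-SVP, the saddle point's and those of the minima on both sides, the barrier in electronic energy above the separated molecules in the gas phase comes to 14.1 kcal/mol at B3LYP-D3(BJ)/def2-SVP, 16.6 kcal/mol at B3LYP-D3(BJ)/def2-TZVP, 14.5 kcal/mol at PBE0-D3(BJ)/def2-SVP and 16.5 kcal/mol at PBE0-D3(BJ)/def2-TZVP.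

The reaction energies form a separate set. The geometry's own level yields a reaction energy in electronic energy between the separate, relaxed molecules of the two sides at B3LYP-D3(BJ)/def2-SVP in the gas phase that comes to -39.5 kcal/mol. Next stands a reaction energy in electronic energy between the separate, relaxed molecules of the two sides at B3LYP-D3(BJ)/def2-TZVP//B3LYP-D3(BJ)/def2-SVP in the gas phase that comes to -35.6 kcal/mol. The third level returns a reaction energy in electronic energy between the separate, relaxed molecules of the two sides at PBE0-D3(BJ)/def2-SVP//B3LYP-D3(BJ)/def2-SVP in the gas phase that comes to -45.8 kcal/mol. The fourth has a reaction energy in electronic energy between the separate, relaxed molecules of the two sides at PBE0-D3(BJ)/def2-TZVP//B3LYP-D3(BJ)/def2-SVP in the gas phase that comes to -43.6 kcal/mol.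

The shifts of the barrier against the geometry's own level are taken in the same order of levels, and they speak for these levels and this one saddle point only. Set against B3LYP-D3(BJ)/def2-SVP, B3LYP-D3(BJ)/def2-TZVP//B3LYP-D3(BJ)/def2-SVP raises the barrier, counted from the separated molecules, by 2.5 kcal/mol, both in electronic energy in the gas phase. Set against B3LYP-D3(BJ)/def2-SVP, PBE0-D3(BJ)/def2-SVP//B3LYP-D3(BJ)/def2-SVP moves the barrier, counted from the separated molecules, by 0.3 kcal/mol, which counts as about the same, both in electronic energy in the gas phase. Set against B3LYP-D3(BJ)/def2-SVP, PBE0-D3(BJ)/def2-TZVP//B3LYP-D3(BJ)/def2-SVP raises the barrier, counted from the separated molecules, by 2.3 kcal/mol, both in electronic energy in the gas phase.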